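Look at the groups around the reacting atoms in `COC[C@:7]1(C)[C:1](=O)[CH:9]=[C:6]1C>>COC/[C:7](C)=[C:6](/C)[CH:9]=[C:1]=O`. What sits at C7? It carries a methyl group and a methoxymethyl group, it is a stereocentre as drawn, and its two remaining bonds are ring bonds, one to C1 and one to C6. What about C1? That is the carbonyl carbon, double-bonded to oxygen and joined to C7 and C9. C9 carries the one hydrogen of the ring and stands in a double bond to C6, and C6 carries a methyl group. So you are looking at a four-membered ring of C1, C9, C6 and C7, with the carbonyl carbon and the ring double bond next to each other. The step drawn here, read from left to right, is an electrocyclic ring opening of a cyclobutenone to a vinylketene. Which bonds change between these labelled atoms? C1-C7 breaks, and the ring opens there. C1-C9 rises to a double bond, C6-C7 rises to a double bond, and C9-C6 drops to a single bond. What is new in the product? You now have an open chain, and C1 is a ketene carbon with two double bonds, one to oxygen and one to C9. C6 and C7 share the new carbon-carbon double bond, and as drawn the methoxymethyl group on C7 stands trans to the methyl group on C6. The stereocentre at C7 is gone. Electronic energies in the gas phase, barriers from the reactant at its lowest located minimum; both levels on geometries from B3LYP-D3(BJ)/def2-SVP. At M06-2X/def2-TZVP this step's barrier is 29.2 kcal/mol, at ωB97M-V/def2-TZVP 30.3 kcal/mol: a move by +1.1 kcal/mol. For that change the class's median is +0.8 kcal/mol over 578 steps computed alike; eight of ten lie between +0.4 kcal/mol and +1.2 kcal/mol; this step lies inside that span. The barrier at M06-2X/def2-TZVP with the class's median added came within 0.4 kcal/mol of the barrier at ωB97M-V/def2-TZVP in eight of ten or more of these steps: allow for as much on a next step of the class. For this step the sum is 30.0 kcal/mol and the barrier at ωB97M-V/def2-TZVP 30.3 kcal/mol: 0.3 kcal/mol apart, within the allowance.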